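Two bonds have to be made and one broken in `C1C[C:7](=[O+:4][O-:6])C1.CC(C)(CC#N)[SH:3]>>CC(C)(CC#N)[S:3][C:7]1([O:4][OH:6])CCC1`: C7-S3 and O6-H3 form, and S3-H3 breaks. As drawn, from left to right, this step is an addition of the S-H bond of a single thiol molecule across a carbonyl oxide, computed in the gas phase.

Read the drawing with care before trusting any story about it. The carbonyl oxide carries a four-membered carbon ring. One carbon of that ring is C7, drawn double to O4, which bears a formal plus charge; O4 holds O6, which bears a formal minus charge. In the thiol, S3 stands on a carbon with two methyl groups and a methylene that bears the cyano group, and H3 is the hydrogen on S3. On the right of the arrow, C7 holds both S3 and O4, O4 still holds O6, and the former H3 stands on O6. C7-O4 drops to a single bond. That much the drawing gives. It gives no energy and no distance along the way, so each of those has to come from the calculation.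

What follows is electronic energy at B3LYP-D3(BJ)/def2-SVP in the gas phase, with each barrier counted from the complex of the two partners, wherever nothing else is named. Bond orders are Wiberg bond orders in the IAO basis and charges are IAO charges.

H3 has to leave S3 for O6, and that transfer is the thing to check. Where does H3 stand between S3 and O6? The point at 1% of the stretch of the path in which the bonds change has an electronic energy at B3LYP-D3(BJ)/def2-SVP in the gas phase of 2.7 kcal/mol above the complex of the two partners, with 3.05 Å for C7-S3 (bond order 0.06), 1.74 Å for O6-H3 (0.13), 1.40 Å for S3-H3 (0.84).

Where does the transition state lie? The transition state is reached at 22% of the stretch of the path in which the bonds change. How high is the climb to it? The calculation gives a 3.9 kcal/mol barrier in electronic energy above the complex of the two partners at B3LYP-D3(BJ)/def2-SVP in the gas phase. Right beside it stands a 5.9 kcal/mol barrier in electronic energy above the complex of the two partners at ωB97M-V/def2-TZVP//B3LYP-D3(BJ)/def2-SVP in the gas phase. How far have the bonds moved there, judged by bond order? The three forming and breaking bonds have made 25% of their change in bond order at the transition state, on average: by that measure (under 40% early, over 60% late) it is early; where it lies on the way, in per cent of the stretch, is another measure.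

Two of the bonds share H3. Do O6-H3 and S3-H3 differ at the transition state? O6-H3 and S3-H3 are about equally far along at the transition state. And along the rest of the stretch, does each of the two go its own way? Along the path O6-H3 and S3-H3 change together. At what point of the stretch is O6-H3 at its midpoint? O6-H3 has made half of its change by 26% of the stretch of the path in which the bonds change. And S3-H3? S3-H3 has made half of its change by 27% of that stretch. And C7-S3, the bond that joins the two partners? C7-S3 has made half of its change by 40% of that stretch. The path runs in one stage.

H3 is the atom to check once more, and C7 with it. What do C7-S3, O6-H3 and S3-H3 look like at a point past the transition state? The point at 49% of the stretch of the path in which the bonds change has an electronic energy at B3LYP-D3(BJ)/def2-SVP in the gas phase of 4.7 kcal/mol below the complex of the two partners, with 2.55 Å for C7-S3 (bond order 0.54), 1.02 Å for O6-H3 (0.68), 1.98 Å for S3-H3 (0.21). The path goes on beyond the point at 49% of that stretch: the energy there is still 23.0 kcal/mol above the minimum at the product end of the path. Counted over the whole path, the step has a reaction energy of -27.7 kcal/mol in electronic energy between the minima at the two ends of the path at B3LYP-D3(BJ)/def2-SVP in the gas phase.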